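Which bonds have to be made and broken in `CC(=O)O[C:11]1=[CH:1][C@H:5]2[CH2:4][CH2:7][C@@H:2]1[C:3](C#N)=[C:10]2C#N>>CC(=O)O[c:11]1[cH:1][cH:5][c:10](C#N)[c:3](C#N)[cH:2]1.[CH2:4]=[CH2:7]`?

The step drawn here, read from left to right, is a retro-Diels-Alder loss of an alkene from a bicyclooctadiene to an arene.

Two bonds break: C5-C4 and C2-C7. No bond forms between atoms that are separate in the reactant. Every other change is a change of order between atoms already joined.

What is the reactant, `CC(=O)O[C:11]1=[CH:1][C@H:5]2[CH2:4][CH2:7][C@@H:2]1[C:3](C#N)=[C:10]2C#N`? Its two bridgehead carbons are C5 and C2, each bearing one hydrogen. Three two-carbon bridges join them. One bridge runs from C5 through C1 and C11 to C2, with a double bond between C1 and C11. Another runs from C5 through C10 and C3 to C2, with a double bond between C10 and C3. The remaining bridge runs from C5 through C4 and C7 to C2, and C4-C7 is a single bond. Any two of these bridges close a six-membered ring with the bridgeheads.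

What sits at the reacting atoms? C11 carries the acetoxy group through its oxygen, and C1 carries one hydrogen. C3 and C10 each carry a cyano group. C4 and C7 are methylene carbons.

What do the two broken bonds release? C4 and C7 become a separate molecule, ethene, `[CH2:4]=[CH2:7]`, and C7-C4 rises to a double bond.

What is new in the other product, `CC(=O)O[c:11]1[cH:1][cH:5][c:10](C#N)[c:3](C#N)[cH:2]1`? It has a six-membered arene ring of C11, C1, C5, C10, C3 and C2. C5-C1, C5-C10, C11-C2 and C2-C3 gain double-bond character, and C1-C11 and C3-C10, drawn double in the reactant, are now bonds of that ring as well. The acetoxy group stays on C11, and the cyano groups stay on the neighbouring atoms C3 and C10.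

In this class one molecule passes through the saddle point; level, geometries and harmonic frequencies: B3LYP-D3(BJ)/def2-SVP, gas phase; both barriers count from the reactant at its lowest located minimum.

Vibrations keep half a quantum each even at absolute zero: the zero-point energy; its change on the way to the saddle point goes into the barrier.

A correction of -3.0 kcal/mol leads from 30.9 kcal/mol in electronic energy to 27.9 kcal/mol with zero-point energy.

113 reactions of the class are counted: their median correction is -2.7 kcal/mol, and four of five run from -3.0 kcal/mol to -2.5 kcal/mol.

What to try on a further reaction of the class: take off 2.7 kcal/mol, allow a margin of 0.3 kcal/mol; at least four cases in five stayed inside that.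

What the median correction gives here, 28.2 kcal/mol, misses the computed 27.9 kcal/mol by 0.3 kcal/mol: inside the margin.

How often such an estimate holds was counted on some computed cases of the class; for further cases it may hold less often.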